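`CS[CH:3]=[C:6]=O.CC(C)(C)OC[CH:2]=[O:8]`

In the ketene partner a methylthio group sits on C3, and C3 is double-bonded to C6, which carries a terminal oxygen. In the aldehyde partner the carbonyl carbon C2 bears a hydrogen and a methylene group, and that methylene group is joined through an ether oxygen to a tert-butyl group; O8 is the carbonyl oxygen. The reaction as drawn is `CS[CH:3]=[C:6]=O.CC(C)(C)OC[CH:2]=[O:8]>>CS[C@H:3]1[C:6](=O)[O:8][C@H:2]1COC(C)(C)C`. Two bonds form, C3-C2 and C6-O8, and a four-membered ring closes with C3, C6, O8 and C2 as its members. C3-C6 drops to a single bond, and C2-O8 drops to a single bond. In the drawn product C3 still bears the methylthio group, C2 still bears the tert-butoxymethyl side chain, and C6 keeps its oxygen outside the ring.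

The step drawn here, read from left to right, is a [2+2] cycloaddition of a ketene with a carbonyl compound to a beta-lactone.

The saddle point and the minima on both sides were optimised at B3LYP-D3(BJ)/def2-SVP in the gas phase, and every other level named here is a single point on those geometries. How high does the saddle point stand at the geometry's own level, and what is the reaction energy there? What does each other level give, and how large is each shift? The level is B3LYP-D3(BJ)/def2-SVP in the gas phase and the energies are given in electronic energy, unless something else is named; a barrier is counted from the separated molecules. For the saddle point, the calculation finds a barrier of 14.9 kcal/mol in electronic energy above the separated molecules at B3LYP-D3(BJ)/def2-SVP in the gas phase. Between the two sides of the step it places a -34.5 kcal/mol reaction energy in electronic energy between the separate, relaxed molecules of the two sides at B3LYP-D3(BJ)/def2-SVP in the gas phase.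

One other level differs from the geometry's own in its basis set alone. It gives a barrier of 18.7 kcal/mol in electronic energy above the separated molecules at B3LYP-D3(BJ)/def2-TZVP//B3LYP-D3(BJ)/def2-SVP in the gas phase. The two sides of the step are set apart here by a -27.0 kcal/mol reaction energy in electronic energy between the separate, relaxed molecules of the two sides at B3LYP-D3(BJ)/def2-TZVP//B3LYP-D3(BJ)/def2-SVP in the gas phase. Set against B3LYP-D3(BJ)/def2-SVP, B3LYP-D3(BJ)/def2-TZVP//B3LYP-D3(BJ)/def2-SVP raises the barrier, counted from the separated molecules, by 3.8 kcal/mol, both in electronic energy in the gas phase.

The next level differs from the geometry's own in both functional and basis set. For the saddle point, this single point yields a barrier of 21.4 kcal/mol in electronic energy above the separated molecules at B3LYP/6-31G(d)//B3LYP-D3(BJ)/def2-SVP in the gas phase. The two sides of the step are set apart by a -27.5 kcal/mol reaction energy in electronic energy between the separate, relaxed molecules of the two sides at B3LYP/6-31G(d)//B3LYP-D3(BJ)/def2-SVP in the gas phase. Set against B3LYP-D3(BJ)/def2-SVP, B3LYP/6-31G(d)//B3LYP-D3(BJ)/def2-SVP raises the barrier, counted from the separated molecules, by 6.5 kcal/mol, both in electronic energy in the gas phase.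

The remaining level keeps the basis set of the geometry and carries another functional. Its single point delivers a barrier of 19.7 kcal/mol in electronic energy above the separated molecules at ωB97X-D/def2-SVP//B3LYP-D3(BJ)/def2-SVP in the gas phase. For the two sides of the step it yields a -39.3 kcal/mol reaction energy in electronic energy between the separate, relaxed molecules of the two sides at ωB97X-D/def2-SVP//B3LYP-D3(BJ)/def2-SVP in the gas phase. Set against B3LYP-D3(BJ)/def2-SVP, ωB97X-D/def2-SVP//B3LYP-D3(BJ)/def2-SVP raises the barrier, counted from the separated molecules, by 4.8 kcal/mol, both in electronic energy in the gas phase.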